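The forecaster thought of charge at once on seeing the structures we have on the board: `c1c(ccc(c1)C)-c1c([C@@H]2SC[C@H]([N:9]2CCC[CH2:3][Br:7])C(N)=O)cn(-c2ccccc2)n1>>c1cc(-n2nc(-c3ccc(C)cc3)c([C@H]3[N+:9]4([CH2:3]CCC4)[C@H](C(N)=O)CS3)c2)ccc1.[Br-:7]`. The drawing shows a displacement of bromide by an amine of the same chain, which closes a ring. On the left, the chain on N9 ends in C3, which carries Br7. On the right, N9 bears the positive charge and bromide stands apart as the anion, so N9-C3 forms and C3-Br7 breaks in the same step.

Let us retrace the forecaster's thinking slowly. The forecaster reasoned that a neutral molecule would become a cation and an anion, and that with nothing around them this separation of charge would be paid for heavily. The forecaster judged that the short tether would keep N9, C3 and the leaving bromine from reaching a straight line. The forecaster thought N9 a poor nucleophile because two ring substituents hemmed it in and the neighbouring sulfur and carboxamide group withdrew some electron density. It reasoned that the amide hydrogens and other polarised hydrogens nearby might lean toward the departing bromide and give real electrostatic relief. The forecaster concluded that the barrier should lie where these costs and this relief balance.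

The same cost of separating charge shaped its picture of the transition state. The forecaster reasoned that this state should be fairly late in bromide departure, with C3-Br7 stretched well beyond its normal value. It expected N9-C3 to be substantially developed and somewhat longer than the final bond, with the ring constraint keeping the nitrogen reasonably close.

Now we turn to the calculation. The structures and energies come from OrbMol v2, a neural network potential. Counting starts at the minimum on the reactant side, in gas-phase electronic energy, unless noted.

How high is the step? For this ring closure we write down a barrier that comes to 32.6 kcal/mol. The blind guess of 25.0 kcal/mol for the barrier turned out 7.6 kcal/mol too low. Beside it on the board goes a reaction energy that comes to -2.1 kcal/mol from the first minimum to the last, where the products lie together as an ion pair. The path began from a single initial conformer.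

Next we look at the saddle point itself. The bond orders are Wiberg's, by GFN2-xTB. We find N9-C3 with a bond order of 0.31 at the transition state, and beside it C3-Br7 with a bond order of 0.54.

What about the distances? For the bond to bromine, the reactant has C3-Br7 at 1.95 Å at the reactant end, and the saddle point has C3-Br7 measuring 2.53 Å in the transition structure. The guess of 2.55 Å for C3-Br7 ended up 0.02 Å too long. For the bond to nitrogen, the product has N9-C3 of length 1.52 Å at the product end of the path, and the saddle point has N9-C3 of length 2.04 Å in the transition state. The forecast of 2.00 Å for N9-C3 lay 0.04 Å too short. The potential was fitted to ωB97M-V in def2-TZVPD.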